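`Clc1ccc([C:9]([CH:8]=[C:7]=[O:2])=[O:1])cc1.CO[C:10]#[CH:5]>>CO[c:10]1[o:1][c:9](-c2ccc(Cl)cc2)[cH:8][c:7](=[O:2])[cH:5]1`

`Clc1ccc([C:9]([CH:8]=[C:7]=[O:2])=[O:1])cc1.C[C:10]#[CH:5]>>C[c:10]1[o:1][c:9](-c2ccc(Cl)cc2)[cH:8][c:7](=[O:2])[cH:5]1`

One class holds both reactions shown: taken from left to right as drawn, either one is a [4+2] cycloaddition of an alpha-oxoketene with an alkyne to a 4H-pyran-4-one.

The methoxy member has a methoxy group on C10 of the alkyne where the methyl member has a methyl group, and that one group is the whole change between the two drawings. On the left-hand side of each reaction stand two molecules. One is shared by both members: a chlorophenyl ring, with chlorine para to the chain, attached to C9. C9 is a ketone carbon double-bonded to O1 and joined to C8, which bears one hydrogen, and C7 is the ketene carbon, double-bonded to both C8 and O2. The other molecule is the alkyne, with C10 triple-bonded to C5 and a hydrogen on C5 at the end of the chain. On the right-hand side of each reaction stands one molecule, with a six-membered ring of O1, C9, C8, C7, C5 and C10. Two bonds form in both reactions, O1-C10 and C7-C5, and these close the ring. No pair of atoms loses its bond outright. O1-C9 drops to a single bond, C8-C7 drops to a single bond, C10-C5 is triple on the left and double on the right, and C9-C8 rises to a double bond. The changed group stands on C10 on both sides, directly on an atom whose bonds change: on the left at the substituted end of the triple bond, on the right on the ring carbon bonded to O1 and C5.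

The structures of reactants and products were optimised once, at B3LYP-D3(BJ)/def2-SVP, and both levels use them; either member's reaction energy is a difference between the separate, relaxed molecules of the two sides: right-hand side less left-hand side; gas phase and electronic energy are common to the four reaction energies; reaction energies are ranked with their signs, the more negative being the lower, and not ranked at 1.0 kcal/mol or less apart. At B3LYP/def2-SVP the methoxy member shows a reaction energy of -69.8 kcal/mol, the methyl member one of -57.7 kcal/mol; the difference comes to 12.1 kcal/mol, and the lower value belongs to the methoxy member. The reaction energies at B3LYP-D3(BJ)/def2-SVP are -75.7 kcal/mol (the methoxy member) and -63.5 kcal/mol (the methyl member); the two differ by 12.2 kcal/mol, with the methoxy member the lower. The difference, the methyl member's reaction energy less the methoxy member's, is what a formal exchange would cost or give: the methyl member's reaction forwards together with the methoxy member's backwards. The step from B3LYP/def2-SVP to B3LYP-D3(BJ)/def2-SVP changes the reaction energy of the methoxy member by -5.9 kcal/mol and that of the methyl member by -5.8 kcal/mol: the difference goes from +12.1 kcal/mol to +12.2 kcal/mol, a change of 0.1 kcal/mol. For 333 pairs from 229 reactions of the class, 0.3 kcal/mol is the median size of a difference's change, 6.0 kcal/mol that of a reaction energy's shift; in eight pairs out of ten the change is 0.9 kcal/mol or less; for the 228 pairs that can be ranked at B3LYP/def2-SVP, the ranking at B3LYP-D3(BJ)/def2-SVP is the same in 212, reversed in none and too close to call in 16; this pair was itself counted. For a pair of the class that was not counted, carry the difference at B3LYP/def2-SVP over unchanged; eight times out of ten the difference at B3LYP-D3(BJ)/def2-SVP lies within 0.9 kcal/mol of that; of the 228 ranked pairs the ranking survives in 212; single reaction energies are shifted at least twice as much, 6.0 kcal/mol against 0.3 kcal/mol in the median; the counts compare one setting with the other and give no verdict on either level. Carried over unchanged, this pair's difference would be off by 0.1 kcal/mol, within the 0.9 kcal/mol allowed; the methoxy member stays the lower member, at B3LYP/def2-SVP and at B3LYP-D3(BJ)/def2-SVP.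

How often such an estimate holds was counted on some computed cases of the class; for further cases it may hold less often.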